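`FC(F)[C:3]1=[CH:1][C:9](=[O:2])[C:7](=[O:10])[O:6]1>>FC(F)[C:3]([CH:1]=[C:9]=[O:2])=[O:6].[C-:7]#[O+:10]`

`CC(=O)N(C)[C:3]1=[CH:1][C:9](=[O:2])[C:7](=[O:10])[O:6]1>>CC(=O)N(C)[C:3]([CH:1]=[C:9]=[O:2])=[O:6].[C-:7]#[O+:10]`

The pair shown is made of two reactions of a single class: from left to right as drawn, a loss of carbon monoxide from a furan-2,3-dione to an alpha-oxoketene each time.

The single change between the two structures is the group on C3: a difluoromethyl group in the difluoromethyl member, an acetyl(methyl)amino group in the acetyl(methyl)amino member. On the left-hand side of each reaction stands a single molecule, a five-membered ring with two neighbouring carbonyl groups. On the right-hand side stand two molecules, an open chain and carbon monoxide. The carbon monoxide consists of C7 and O10; the chain runs O6, C3, C1, C9, O2.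

The bonds are the same in both members. O6-C7 and C7-C9 are gone on the right-hand side, and this opens the ring. O6-C3 rises to a double bond, which makes C3 a carbonyl carbon. C1-C3 drops to a single bond. C9-C1 rises to a double bond, and this gives the ketene end of the chain. C7-O10 rises to a triple bond.

On each side the changed group sits directly on C3, an atom whose bonds change. O6 and C1 are next to C3, and C7 and C9 are further off. The atom bound to C3 is the nitrogen in the acetyl(methyl)amino member and the carbon that carries the two fluorines in the difluoromethyl member.

For both members the reaction energy is taken between the separate, relaxed molecules of the two sides, right-hand side less left-hand side; in the solvent model no structure is relaxed again: reactants and products stand as optimised in the gas phase; the four reaction energies are electronic energies, computed at B3LYP-D3(BJ)/def2-SVP; a difference of 1.0 kcal/mol or less is too close to call; above that, the lower reaction energy is the more negative or less positive one.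

The difluoromethyl member has a reaction energy of 16.5 kcal/mol in the gas phase, the acetyl(methyl)amino member one of 15.4 kcal/mol, so that the acetyl(methyl)amino member lies 1.1 kcal/mol lower.

In a conductor-like polarizable continuum model of acetonitrile the difluoromethyl member shows a reaction energy of 18.0 kcal/mol, the acetyl(methyl)amino member one of 18.2 kcal/mol; the two differ by 0.2 kcal/mol: too close to call.

On paper, the acetyl(methyl)amino member's reaction forwards and the difluoromethyl member's backwards add up to an exchange, whose energy is the acetyl(methyl)amino member's reaction energy less the difluoromethyl member's.

On going from the gas phase to the conductor-like model of acetonitrile the reaction energy of the difluoromethyl member shifts by +1.5 kcal/mol, the one of the acetyl(methyl)amino member by +2.8 kcal/mol; the difference between the two changes by 1.3 kcal/mol, from -1.1 kcal/mol to +0.2 kcal/mol.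

For this class the count runs over 341 pairs, which draw on 235 reactions: signs aside, the median is 1.7 kcal/mol for a reaction energy's shift and 0.4 kcal/mol for a difference's change, and 1.0 kcal/mol bounds the change in eight pairs out of ten; a lower member is named in the gas phase in 196 pairs; in the conductor-like model of acetonitrile that member stays lower in 185, gives way in 1, and the call is too close in 10; that count includes this pair.

On a further pair from this class, the difference in the conductor-like model of acetonitrile can be put equal to the one in the gas phase, a rule that is off by 1.0 kcal/mol or less eight times out of ten; the ranking is kept in 185 of 196 ranked pairs; for a single reaction energy the median shift is 1.7 kcal/mol, two times the difference's 0.4 kcal/mol or more; the counts compare one setting with the other and give no verdict on the continuum model.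

For this pair the rule is off by 1.3 kcal/mol, a miss outside the 1.0 kcal/mol that covers eight pairs in ten; and a ranking is possible in the gas phase (the acetyl(methyl)amino member lower) but not in the conductor-like model of acetonitrile.

How often such an estimate holds was counted on some computed cases of the class; for further cases it may hold less often.

The gas-phase reaction energies are better taken from ωB97M-V/def2-TZVP, which on the same geometries gives +9.9 kcal/mol for the difluoromethyl member and +8.3 kcal/mol for the acetyl(methyl)amino member.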